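Bonds to make and break in `C=CC[N+:9](=[CH2:6])[O-:4].NC(=O)[CH:5]=[CH2:7]>>C=CC[N:9]1[CH2:6][C@H:5](C(N)=O)[CH2:7][O:4]1`: C6-C5 and O4-C7 form, and C6-N9 and C5-C7 each drop to a single bond. The step drawn here, read from left to right, is a 1,3-dipolar cycloaddition of a nitrone to an alkene. The nitrone `C=CC[N+:9](=[CH2:6])[O-:4]` has the formal plus charge on N9 and the formal minus charge on O4. N9 is double-bonded to C6, a methylene end with two hydrogens, and its remaining substituent is an allyl group. The alkene `[CH2:7]=[CH:5]C(N)=O` is acrylamide: C5 bears one hydrogen and the carbamoyl group, and C7 is the unsubstituted methylene end. Pairing to keep straight: the carbamoyl-bearing carbon takes the nitrone's carbon, and the methylene end takes the oxygen. At the saddle point the reacting atoms form a ring of five atoms; the arrangement is exo, with the carbamoyl group as reference, and that group's carbonyl is s-trans to the C5-C7 double bond. New in `C=CC[N:9]1[CH2:6][C@H:5](C(N)=O)[CH2:7][O:4]1`: a saturated ring running through N9, C6, C5, C7 and O4, with the formal charges gone from N9 and O4 and with C5 now a stereocentre. Both barriers count from the separated molecules, at B3LYP-D3(BJ)/def2-SVP in the gas phase, with geometries and harmonic frequencies of that level; in this class two molecules meet at the saddle point. To the electronic barrier is added the change in zero-point energy, the energy that a molecule's vibrations keep even at absolute zero. This step's barrier goes from 4.2 kcal/mol in electronic energy to 5.9 kcal/mol with zero-point energy: by +1.7 kcal/mol. 319 steps of the class are counted: their median correction is +1.6 kcal/mol, and four of five run from +1.2 kcal/mol to +1.9 kcal/mol; this step's correction lies inside that range. An estimate for a further step of the class: its electronic barrier and 1.6 kcal/mol on top, give or take 0.4 kcal/mol; at least four counted steps in five bear that out. The rule's answer for this step is 5.8 kcal/mol, the calculated barrier 5.9 kcal/mol; they part by 0.1 kcal/mol: inside the margin.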